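`COC[c:3]1o[cH:9][cH:5][cH:8]1.C[N:6]=[O:4]`

Six reacting atoms, C3, C8, C5, C9, O4 and N6, form the ring at the saddle point of the reaction `COC[c:3]1o[cH:9][cH:5][cH:8]1.C[N:6]=[O:4]>>COC[C@@:3]12O[C@@H:9]([CH:5]=[CH:8]1)[O:4][N:6]2C`. As drawn, from left to right, this step is a hetero-Diels-Alder reaction of a diene with a heterodienophile. The diene `COC[c:3]1[cH:8][cH:5][cH:9]o1` is a furan: a five-membered ring closed by an unlabelled oxygen between C3 and C9, with double bonds C3-C8 and C5-C9. C3 carries a methoxymethyl group, and C9 carries a hydrogen. The heterodienophile `C[N:6]=[O:4]` is nitrosomethane, whose N6 bears a methyl group and is double-bonded to O4. The transition state is endo, with methyl as the reference group. Two bonds form in this step: C3-N6 joins the ring carbon carrying the side chain to the nitrogen, and C9-O4 joins the ring carbon carrying the hydrogen to the nitroso oxygen. C3-C8 drops to a single bond, C5-C9 drops to a single bond, and C8-C5 rises to a double bond. N6-O4 drops to a single bond. In the bicyclic product `COC[C@@:3]12[CH:8]=[CH:5][C@@H:9]([O:4][N:6]1C)O2`, the furan oxygen bridges C3 and C9; C3 now bears N6 and C9 bears O4.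

B3LYP-D3(BJ)/def2-SVP, gas phase, for energies, geometries and harmonic frequencies alike; in this class two molecules meet at the saddle point, and both barriers count from the separated molecules. Vibrations keep half a quantum each even at absolute zero: the zero-point energy; its change on the way to the saddle point goes into the barrier. This step's barrier is 11.3 kcal/mol in electronic energy and 13.5 kcal/mol with zero-point energy: a correction of +2.2 kcal/mol. +2.0 kcal/mol is the median correction over 630 of the class's steps, and +1.4 kcal/mol to +2.5 kcal/mol holds four in five of them; the step told here lies inside that range. An estimate for a further step of the class: its electronic barrier and 2.0 kcal/mol on top, give or take 0.6 kcal/mol; at least four counted steps in five bear that out. On this step the rule predicts 13.3 kcal/mol, the calculation finds 13.5 kcal/mol, 0.2 kcal/mol away, inside the margin.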